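`[cH:3]1[cH:9][n:4][n:6][cH:8][n:11]1.C[CH:1]=[CH2:2]`

On the ring side, C8 stands between two nitrogen atoms, N6 and N11, while C9 has N4 on one flank and C3 on the other. `c1cnncn1` is a six-membered ring with three nitrogen atoms. In `[CH2:2]=[CH:1]C` the methyl group sits on C1, and C2 is the methylene end.

The step as drawn is `[cH:3]1[cH:9][n:4][n:6][cH:8][n:11]1.C[CH:1]=[CH2:2]>>C[C@@H:1]1[C@H:9]2[CH:3]=[N:11][C@H:8]([N:6]=[N:4]2)[CH2:2]1`. The step drawn here, read from left to right, is a Diels-Alder reaction of an azine with an alkene. Two bonds form, C9-C1 and C8-C2. C1-C2 drops to a single bond. N4-N6 rises to a double bond, and so does C3-N11. The adduct drawn is `C[C@H:1]1[CH2:2][C@@H:8]2[N:11]=[CH:3][C@H:9]1[N:4]=[N:6]2`. In it C9 and C8 are the bridgeheads, joined by three bridges of two atoms each: C3 and N11, N4 and N6, C1 and C2.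

What would one expect from these structures? The forecaster reasoned that electrons would flow from the alkene into the ring. It judged C8 the most electron-deficient ring carbon since it lay between two nitrogen atoms. The forecaster assumed that the methyl group on C1 pushed electron density toward C2. It thought C2 the more nucleophilic end of propene. The forecaster concluded that C8-C2 would change before C9-C1. The forecaster expected one stage with a single transition state and no intermediate. Propene should bring no activating group to the barrier. The ring would have to give up its stabilisation on the climb, and the forecaster reasoned that this cost would set the height. The forecaster expected a central transition state since that loss would balance the gain of two new sigma bonds.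

For the path, unless something else is named, an energy here is an electronic energy at B3LYP-D3(BJ)/def2-SVP in the gas phase, and a barrier is counted from the complex of the two partners. Bond orders are Wiberg bond orders in the IAO basis and charges are IAO charges.

How many stages does the path have? The blind forecast that the path would run in one stage holds: the path has a single stage.

Where does the transition state lie? The transition state lies at 52% of the stretch of the path in which the bonds change. At C9 and C8, 52% into the stretch of the path in which the bonds change, the electronic energy at B3LYP-D3(BJ)/def2-SVP in the gas phase stands at 21.2 kcal/mol above the complex of the two partners; C9-C1 is 2.20 Å long (bond order 0.36), C8-C2 is 2.08 Å long (0.42). As for its position, the blind forecast that the transition state would be central holds: judged by how far the bond changes have come at the transition state, 41% on average (under 40% early, over 60% late), the transition state is central; the per cent of the stretch says where it lies on the way, which is another measure.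

How high is the barrier? The calculation gives a 23.2 kcal/mol barrier in electronic energy above the complex of the two partners at ωB97M-V/def2-TZVP//B3LYP-D3(BJ)/def2-SVP in the gas phase. Beside it stands a 21.2 kcal/mol barrier in electronic energy above the complex of the two partners at B3LYP-D3(BJ)/def2-SVP in the gas phase. The blind forecast of 26.0 kcal/mol for the barrier in electronic energy above the complex of the two partners at B3LYP-D3(BJ)/def2-SVP in the gas phase came out 4.8 kcal/mol too high.

Do C9-C1 and C8-C2 change together or one after the other? C8-C2 reaches half of its change at 56% of the stretch of the path in which the bonds change, and C9-C1 reaches half of its change at 60% of that stretch. The blind forecast that C8-C2 would change before C9-C1 along the path stays open: the calculation does not settle it.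

Towards the close of the stretch, C9 and C8 are again the atoms to look at. There, 99% into the stretch of the path in which the bonds change, the electronic energy at B3LYP-D3(BJ)/def2-SVP in the gas phase stands at 5.8 kcal/mol below the complex of the two partners; C9-C1 is 1.72 Å long (bond order 0.86), C8-C2 is 1.62 Å long (0.91). The point at 99% of that stretch is not the path's end: its energy stands 4.9 kcal/mol above the minimum at the product end of the path. The step has a -10.7 kcal/mol reaction energy in electronic energy between the minima at the two ends of the path at B3LYP-D3(BJ)/def2-SVP in the gas phase.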